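`CC[C@@H:7](C)[C:8](=O)[CH:1]=[N+:4]=[N-:6]`

Which bonds have to be made and broken here, and between which of C1, C7, C8 and N4? You read them off the drawing: `CC[C@@H:7](C)[C:8](=O)[CH:1]=[N+:4]=[N-:6]>>CC[C@@H:7](C)[CH:1]=[C:8]=O.[N:4]#[N:6]`. As drawn, from left to right, this step is a Wolff rearrangement. On the left you have one molecule, a diazo ketone. Its carbonyl carbon, C8, is bonded to C7 and to C1. C7 carries a hydrogen, a methyl group and an ethyl group. C1 carries one hydrogen and a double bond to N4, which has the formal positive charge, while the terminal N6 has the formal negative one. What stands on the right? Two molecules: a ketene and dinitrogen. The new bond is C7-C1, and C7-C8 is lost: C7 passes from C8 to C1. C1-N4 breaks, and N4 leaves with N6, the two joined by a triple bond. C8-C1 rises to a double bond, and C8 has double bonds to C1 and to its oxygen. The geometries come from B3LYP-D3(BJ)/def2-SVP and stay the same at both levels; the energies are electronic, in the gas phase; each reaction energy is taken between the separate, relaxed molecules of the two sides. This step's reaction energy reads -21.6 kcal/mol at B3LYP-D3(BJ)/def2-SVP and -27.2 kcal/mol at B3LYP-D3(BJ)/def2-TZVP; that is a shift of -5.6 kcal/mol. In this class, with 110 steps counted, the shift has a median of -5.9 kcal/mol, eight of ten from -6.4 kcal/mol to -5.3 kcal/mol; among those counted, this step lies inside that span. On a further step of the class, the class's rule gives its reaction energy at B3LYP-D3(BJ)/def2-TZVP as the one at B3LYP-D3(BJ)/def2-SVP less 5.9 kcal/mol, give or take 0.6 kcal/mol, as far as that span reaches from the median; the margin tells how well the one level can stand in for the other in this class, not how accurate either is. This step by the rule: -21.6 kcal/mol less 5.9 kcal/mol comes to -27.5 kcal/mol, against -27.2 kcal/mol at B3LYP-D3(BJ)/def2-TZVP; 0.3 kcal/mol apart, inside the margin.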